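In the starting structure `O=C1C[N:2]2[C@H]1[CH2:7]2`, the charge analysis shows N2 carrying an IAO charge of -0.28 e at the reactant end of the path, C7 carrying an IAO charge of -0.15 e and H7 carrying an IAO charge of 0.16 e. These three atoms are the whole of the reacting set. N2 is the bridgehead nitrogen shared by a three-membered and a four-membered ring; C7 is the methylene carbon of the three-membered ring, bonded directly to N2; the ketone lies in the four-membered ring, away from both.

The drawn product `O=C1C[NH+:2]2[C@H]1[CH-:7]2` places a formal positive charge on N2 and a formal negative charge on C7. To get there, C7-H7 breaks and N2-H7 forms. Because donor and acceptor atoms are neighbours, the hydrogen travels across one bond, and the reacting atoms close a ring of three at the saddle point. Three questions are then open. Where does the hydrogen sit at the saddle point? How does the charge on carbon respond? What does the transfer cost?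

On geometry, the optimised saddle point has N2-H7 at 1.16 Å and C7-H7 at 1.41 Å at the transition state. For reference, the limiting values are C7-H7 measuring 1.09 Å at the reactant end of the path and N2-H7 measuring 1.02 Å at the product end of the path. In bond-order terms, N2-H7 has come 61% of the way from its reactant to its product Wiberg bond order at the transition state, and C7-H7 has come 63% of the way from its reactant to its product Wiberg bond order. On this evidence the transition state is late, and the path runs in one stage.

On charge, the analysis gives C7 carrying an IAO charge of -0.33 e at the transition state and H7 carrying an IAO charge of 0.27 e.

The nature of the saddle point is documented by a single imaginary frequency of 1098i cm-1.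

The energies refer to B3LYP-D3(BJ)/def2-SVP in the gas phase and are a statement of what this model gives. The climb comes out as a barrier of 67.1 kcal/mol in electronic energy above the minimum at the reactant end of the path. The step ends at a reaction energy of 47.9 kcal/mol in electronic energy.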